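A: On seeing `C=[CH:4][NH:7][CH:1](C)[NH:3]N`, the forecaster thought of a vinyl group handed from one nitrogen to another inside a small ring. C1 carries a methyl group and two nitrogens. N7 bears the vinyl carbon C4, and N3 is the inner nitrogen of the hydrazine unit.

B: And the products?

A: They are `[H]/[N:7]=[CH:1]\C` and `C=[CH:4][NH:3]N`. As drawn, C1-N3 breaks, N7-C4 breaks, and N3-C4 forms. C1-N7 rises to a double bond. The reacting atoms C1, N7, C4 and N3 close a ring of four atoms at the transition state.

B: What did the forecaster make of the climb?

A: The forecaster reasoned that the new carbon-nitrogen double bond at C1 would pull the reaction along. It reasoned that N3 should attack well thanks to its neighbouring amino nitrogen. Against that, the forecaster argued that orbital overlap in a four-membered ring would be poor. The forecaster judged that the methyl group on C1 would help developing positive character there only slightly. The barrier was therefore expected to be high.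

B: And the geometry?

A: The forecaster pictured C1-N3 as the more stretched of the two breaking bonds. N7-C4 was expected to be somewhat shorter than that. The forecaster assumed that breaking and making would run roughly in parallel, so that the transition state should lie midway between the two ends.

B: Then take the geometry before the energy. Where does the vinyl bond to N7 stand?

A: It starts from an N7-C4 distance of 1.39 Å at the reactant end of the path. The optimised saddle point has an N7-C4 distance of 1.92 Å at the transition state. On that distance, the forecast of 1.92 Å for N7-C4 is exactly the calculated value and counts as a hit.

B: Now the bond from the aminal carbon to the hydrazine.

A: In the starting minimum the calculation finds a C1-N3 distance of 1.45 Å at the reactant end of the path. The saddle point shows a C1-N3 distance of 1.54 Å at the transition state. The forecast of 2.05 Å for C1-N3 is 0.51 Å longer than the calculated value.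

B: What about the new bond?

A: The same structure has an N3-C4 distance of 1.56 Å, and beyond it comes an N3-C4 distance of 1.38 Å at the product end of the path.

B: Which motion carries the system over the top?

A: The saddle point has a single imaginary frequency of 388i cm-1. Within that mode, N7-C4 makes up 89% of the stretching of the three forming and breaking bonds in the imaginary mode.

B: Lengths are one gauge. How far have the bonds come electronically?

A: A convention is needed here: by bond order is meant the Wiberg bond order in the IAO basis, by charge the IAO charge, at B3LYP-D3(BJ)/def2-SVP. By that gauge, N3-C4 stands at 69% of its change in bond order at the transition state, and N7-C4 stands at 57% of its change in bond order. For the third bond, C1-N3 stands at 16% of its change in bond order. Breaking and making thus run less in parallel than the forecaster assumed, with C1-N3 well behind.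

B: Is there a sequence for it?

A: Along the path C1-N3 lags behind N7-C4, and along the path C1-N3 lags behind N3-C4. Still, the path runs in one stage.

B: Do the nitrogens show it in their charges?

A: For the departing nitrogen the calculation has N7 with a charge of -0.34 e at the reactant end of the path and N7 with a charge of -0.61 e at the transition state. The attacking one goes from N3 with a charge of -0.31 e at the reactant end of the path to N3 with a charge of -0.01 e at the transition state.

B: Where on the path does the saddle point sit overall?

A: On average the three forming and breaking bonds stand at 47% of their change in bond order. As to its position, the blind forecast that the transition state would be central holds: this is a central transition state.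

B: That leaves the energies.

A: Their convention comes with them: energies are given in electronic energy at ωB97M-V/def2-TZVP//B3LYP-D3(BJ)/def2-SVP in the gas phase, unless something else is named, and a barrier is counted from the minimum at the reactant end of the path. Between the two ends the calculation gives a 9.5 kcal/mol reaction energy in electronic energy between the minima at the two ends of the path at ωB97M-V/def2-TZVP//B3LYP-D3(BJ)/def2-SVP in the gas phase.

B: How high is the climb?

A: The four-membered ring costs a barrier of 69.8 kcal/mol in electronic energy above the minimum at the reactant end of the path at ωB97M-V/def2-TZVP//B3LYP-D3(BJ)/def2-SVP in the gas phase. For the height, the blind forecast of 44.0 kcal/mol for the barrier in electronic energy above the minimum at the reactant end of the path at ωB97M-V/def2-TZVP//B3LYP-D3(BJ)/def2-SVP in the gas phase lies 25.8 kcal/mol under the calculated value.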